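`C[C@H]1N[C@:7]1(C)[C:9]#[N:2]`

Let us draw the ring of three atoms in which everything happens: C7, C9 and N2. In the reactant `C[C@H]1N[C@:7]1(C)[C:9]#[N:2]` the cyano group hangs from C7 through its carbon, C9, and N2 is the outer end of the triple bond. In the product `C[C@H]1N[C@:7]1(C)[N+:2]#[C-:9]` the same two atoms are still triply bonded to each other, but now N2 is attached to C7, carrying a formal positive charge, and C9 is the terminal atom with a formal negative charge. So the bookkeeping is brief: C7-C9 breaks, C7-N2 forms, and the diatomic unit swings round on C7.

What sits at C7? It is a ring carbon of the aziridine, bonded to the ring nitrogen, to the other ring carbon and to a methyl group. None of those bonds is redrawn, so we keep our eyes on the triangle.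

Now the questions. How close is each end of the migrating unit to C7 at the saddle point? At B3LYP-D3(BJ)/def2-SVP in the gas phase, the calculation gives C7-N2 at 1.85 Å and C7-C9 at 1.79 Å at the transition state. For reference, the same level gives a C7-C9 distance of 1.45 Å at the reactant end of the path and a C7-N2 distance of 1.41 Å at the product end of the path.

How much bonding remains in each contact? We read the bond orders: the Wiberg bond order (IAO basis) of C7-N2 at the transition state, 0.41, is smaller than that of C7-C9, 0.53. In terms of progress, C7-C9 has come 51% of the way from its reactant to its product Wiberg bond order at the transition state, and C7-N2 has come 39% of the way from its reactant to its product Wiberg bond order.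

Does the unit leave C7 with charge on it while it turns? For the ring carbon we find C7 carrying an IAO charge of 0.08 e at the reactant end of the path and then C7 carrying an IAO charge of 0.22 e at the transition state. For the carbon that lets go we find C9 carrying an IAO charge of 0.11 e at the reactant end of the path and then C9 carrying an IAO charge of -0.11 e at the transition state.

Which contact does the reactive vibration move? The saddle point has a single imaginary frequency of 375i cm-1, and in it C7-N2 makes up 64% of the motion in the imaginary mode.

Is there any stop on the way, and where along the path are we? At this level the path runs in one stage, and the transition state is central.

Only now do we ask the price of the climb and where the step ends. The calculation gives a barrier of 59.2 kcal/mol in electronic energy above the minimum at the reactant end of the path, and for the whole step a reaction energy of 17.8 kcal/mol in electronic energy.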